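Which bonds change when this sulfonium ylide comes apart, and how high is the barrier of that step?

Let us begin with the groups around the reacting atoms in the reaction as drawn, `C[S@@+:6]([CH2-:4])[CH2:9][CH2:8]c1ccco1>>C[S:6][CH3:4].c1coc([CH:8]=[CH2:9])c1`. S6 carries a formal positive charge and bears three carbons: a methyl group, the methylene carbon C4 and the methylene carbon C9. C4 is the ylide carbon: it carries the formal negative charge and two hydrogens. C9 is joined to C8, a methylene carbon that bears H8, one further hydrogen and a furan ring, attached through the ring carbon next to the ring oxygen.

The step drawn here, read from left to right, is an alpha',beta elimination of a free sulfonium ylide over five centres, the ylide carbon taking the beta hydrogen, giving an alkene and a sulfide.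

The reacting atoms form a chain as drawn, running C4, S6, C9, C8, H8. One bond forms: H8-C4, which gives C4 a third hydrogen. Two bonds break: H8-C8, which takes H8 from C8, and C9-S6, which separates C9 from the sulfur. C8-C9 rises to a double bond. In the sulfide `C[S:6][CH3:4]`, S6 is neutral and C4 is a methyl group. In the alkene `[CH2:9]=[CH:8]c1ccco1`, C8 bears one hydrogen and the furan ring, and C9 is a methylene end.

The class here is one where one molecule passes through the saddle point; the barriers stand above the reactant at its lowest located minimum, and B3LYP-D3(BJ)/def2-SVP supplied energies, geometries and harmonic frequencies, for an ideal gas at 298.15 K and 1 atm. To reach a free energy of activation the electronic barrier is corrected for zero-point energy, for thermal enthalpy and, through minus the temperature times its change, for entropy. In free energy the barrier of this step reads 4.8 kcal/mol, in electronic energy 6.2 kcal/mol: they differ by the correction, -1.4 kcal/mol. 62 steps counted for the class: a median correction of -1.9 kcal/mol, four in five between -2.4 kcal/mol and -1.3 kcal/mol; this step's correction lies inside that range. The electronic barrier of a further step, lowered by 1.9 kcal/mol, estimates the barrier in free energy; the margin, 0.6 kcal/mol, was enough for at least four in five counted steps. 6.2 kcal/mol less 1.9 kcal/mol leaves 4.3 kcal/mol; computed: 4.8 kcal/mol; the gap, 0.5 kcal/mol, lies inside the margin.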